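`N[O:2][CH3:9].C[C:7](C)=[CH2:3]`

The single change sits on C3 of the alkene. In one member C3 carries only hydrogen, `C=C(C)C`; in the other it carries a hydroxy group, `CC(C)=CO`. The partner is `CON` in both members. The drawn reaction for the hydroxy member is `N[O:2][CH3:9].C[C:7](C)=[CH:3]O>>C[C:7](C)([C@@H:3](O)[O:2]N)[CH3:9]`.

Reading the structures: the methyl carbon C9 is bonded to O2 in the reactant and to C7 in the product. C9-O2 breaks, C9-C7 forms, O2-C3 forms, and C7-C3 drops to a single bond. The reacting atoms C9, O2, C3 and C7 form a ring of four atoms at the transition state. The varied group stands directly on an atom that takes on a new bond, C3, and next to C7.

What does a hydroxy group on C3 do to the barrier? Does it change how far O2-C3 has come at the saddle point? Where does the charge sit on C3 and on its neighbour C7?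

For the energies, the level is B3LYP-D3/TZVP in the gas phase and the energies are given in electronic energy, unless something else is named; a barrier is counted from the separate reactants, each as the data set optimised it on its own. The energies are the RGD1 data set's own, at B3LYP-D3/TZVP; the set assigned each saddle point to its reaction with a trained classifier and reports no path followed from any of them at a DFT level; bond orders and charges are ours, at B3LYP-D3(BJ)/def2-SVP on the data set's geometries. On the barrier the calculation finds that going from the hydrogen member to the hydroxy member lowers the barrier in electronic energy at B3LYP-D3/TZVP in the gas phase (above the separate reactants, each as the data set optimised it on its own) by 4.9 kcal/mol, from 68.4 kcal/mol to 63.5 kcal/mol.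

Now the two saddle points, side by side. For what comes next, bond orders are Wiberg bond orders in the IAO basis and charges are IAO charges, at B3LYP-D3(BJ)/def2-SVP on the data set's geometries. The group stands on C3. The bond to ask about at once is O2-C3: the share of its change in bond order that O2-C3 has made at the transition state of the hydrogen member, 51%, is larger than that at the transition state of the hydroxy member, 45%. Within the hydroxy member, O2-C3 and C9-C7 are about equally far along at the transition state of the hydroxy member. For the methyl transfer itself, the two members are about the same in the share of its change in bond order that C9-C7 has made, the share of its change in bond order that C9-O2 has made and the charge on C9, all at the transition state. On where the saddle point stands between the two sides, the transition state is central in both members.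

The charges are next, beginning with the carbon that bears the group: the charge on C3 at the transition state of the hydroxy member, 0.19 e, is more positive than that at the transition state of the hydrogen member, -0.15 e. The oxygen that bonds to it is O2 with a charge of -0.35 e at the transition state of the hydroxy member and O2 with a charge of -0.33 e at the transition state of the hydrogen member. At the carbon that receives the methyl group, the charge on C7 at the transition state of the hydroxy member, -0.07 e, is more negative than that at the transition state of the hydrogen member, -0.01 e.

For the product side, the reaction energy in electronic energy at B3LYP-D3/TZVP in the gas phase (between the molecules of the two sides, each as the data set optimised it on its own) for the hydrogen member, -23.1 kcal/mol, is higher than that for the hydroxy member, -33.3 kcal/mol.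

Which charge at the transition state goes with the barrier in this pair?

In this pair the lower barrier in electronic energy at B3LYP-D3/TZVP in the gas phase goes with the more negative charge on C7 at the transition state.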